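Start with what the drawings allow, and take nothing further on trust. In `C[Si](C)(C)[C@@H:5]([CH:1]=[CH2:9])[O:2][C:8](C)=[CH2:3]` and in `CC[C@@H:5]([CH:1]=[CH2:9])[O:2][C:8](C)=[CH2:3]`, O2 links C5 to C8. C5 carries the double bond C1-C9, and C8 carries a methyl group and the double bond to C3. C3-C9 forms and O2-C5 breaks. C8-O2 rises to a double bond, and so does C5-C1, while C1-C9 and C8-C3 drop to single bonds. At the transition state the reacting atoms form a ring of six atoms, a boat in both members. One group differs: a trimethylsilyl group in one member and an ethyl group in the other. It sits on C5, directly on an atom that gives up a bond.

What could anyone expect from these structures alone? The forecaster reasoned that the electronic role of the group on C5 should decide the comparison. The forecaster argued that the breaking carbon-oxygen bond would acquire some charge separation. The forecaster mistakenly held that a carbon-silicon bond beside C5 should feed the antibonding orbital of the lengthening O2-C5 bond and ease its cleavage, but that is the effect of a β silicon, and here the silicon sits on C5 itself. On that premise, an ethyl group was thought to donate more weakly. The forecaster expected the trimethylsilyl member to have the lower barrier, and it guessed a figure for the gap.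

What follows is electronic energy at ωB97M-V/def2-TZVP on geometries from B3LYP-D3(BJ)/def2-SVP in the gas phase wherever nothing else is named, with each barrier counted from the reactant at its lowest located minimum. On the direction of the effect, the blind forecast that the trimethylsilyl member would have the lower barrier holds: the barrier in electronic energy above the reactant at its lowest located minimum at ωB97M-V/def2-TZVP//B3LYP-D3(BJ)/def2-SVP in the gas phase for the ethyl member, 34.4 kcal/mol, is higher than that for the trimethylsilyl member, 32.5 kcal/mol. The blind forecast of 1.5 kcal/mol for the gap by which the trimethylsilyl member would lie below the other, both barriers taken in electronic energy above the reactant at its lowest located minimum at ωB97M-V/def2-TZVP//B3LYP-D3(BJ)/def2-SVP in the gas phase, came out 0.4 kcal/mol too small, which counts as a hit. Side by side, the barrier in electronic energy above the reactant at its lowest located minimum at ωB97M-V/def2-TZVP//B3LYP-D3(BJ)/def2-SVP in the gas phase of the trimethylsilyl member lies 1.9 kcal/mol below that of the ethyl member.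

A barrier alone leaves open what happens at the saddle points, and that has to be looked at directly. By bond order is meant the Wiberg bond order in the IAO basis, by charge the IAO charge, at B3LYP-D3(BJ)/def2-SVP. The varied group sits on C5. The bond to ask about is O2-C5, then C3-C9. How long are they? The optimised structures have C3-C9 at 2.51 Å and O2-C5 at 1.99 Å at the transition state of the trimethylsilyl member and C3-C9 at 2.43 Å and O2-C5 at 1.97 Å at the transition state of the ethyl member. The two members are about the same in the O2-C5 distance, the charge on C3, the charge on O2 and the charge on C9, all at the transition state. For the forming bond, C3-C9 at the transition state of the trimethylsilyl member, 2.51 Å, is longer than that bond at the transition state of the ethyl member, 2.43 Å.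

What charge sits on the atom that bears the group? The charge on C5 at the transition state of the trimethylsilyl member, -0.26 e, is more negative than that at the transition state of the ethyl member, 0.04 e. Within each member, which of the two bonds has come further? At the transition state of the trimethylsilyl member, C3-C9 is less advanced than O2-C5, and O2-C5 is further along than C3-C9 at the transition state of the ethyl member. How far along the path does each saddle point stand? The transition state is central in both members.

Where does the step end? The reaction energy in electronic energy between the separate, relaxed molecules of the two sides at ωB97M-V/def2-TZVP//B3LYP-D3(BJ)/def2-SVP in the gas phase for the trimethylsilyl member, -22.4 kcal/mol, is lower than that for the ethyl member, -19.2 kcal/mol. What if the energies come from the method used for the geometries? The barrier in electronic energy above the reactant at its lowest located minimum at B3LYP-D3(BJ)/def2-SVP in the gas phase for the trimethylsilyl member, 25.9 kcal/mol, is lower than that for the ethyl member, 28.1 kcal/mol.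

Does the C3-C9 distance at the transition state go along with the barrier in this pair? In this pair the lower barrier in electronic energy above the reactant at its lowest located minimum at ωB97M-V/def2-TZVP//B3LYP-D3(BJ)/def2-SVP in the gas phase goes with the longer C3-C9 distance at the transition state.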